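What could the forecaster see? Only the drawn structures, the list of bonds that change, the method and the medium. It saw no number. I keep that line firm before I go on.

I look at the same structures myself. One reactant is `C/[CH:6]=[CH:9]\O`. In it C6 and C9 share a double bond, C6 bears a methyl group and C9 bears the hydroxyl group. The other reactant is `C[C:4](C)=[NH:7]`. In it C4 is double-bonded to N7 and carries two methyl groups. The product is `C[C:4]1(C)[NH:7][C@@H:9](O)[C@H:6]1C`, a single molecule with a ring of four atoms. So two new bonds are needed. C4-C6 forms. N7-C9 forms. C9-C6 drops to a single bond. C4-N7 drops to a single bond. The reacting atoms at the saddle point make a ring of four.

Now the forecaster's reasoning. The forecaster judged a four-centre closure of two double bonds to be orbitally poorly matched, and it expected an uneven transition state. It reasoned that the hydroxyl oxygen pushes density onto C6, so C6 should attack C4. It pictured N7 as the basic end, which would attack C9. The forecaster thought that positive charge on C9 could be steadied by the neighbouring oxygen. C4-C6 was therefore expected to be close to a formed bond at the saddle point. N7-C9 was expected to remain long there. Weighing one bond against the other, the forecaster concluded that the transition state would be central. On the barrier, the forecaster argued that a small ring is costly to make. It reasoned also that nothing in the gas phase would steady a charge-separated saddle point, so the barrier should be high.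

That is the forecast. I turn to the calculation, geometry before energy. The saddle point shows lengths of 2.11 Å for C4-C6 and 2.10 Å for N7-C9 at the transition state.

Next I ask how much bonding sits in those two contacts. One convention is needed here: by bond order is meant the Wiberg bond order in the IAO basis, by charge the IAO charge, at B3LYP-D3(BJ)/def2-SVP on the data set's geometries. On the two forming bonds: the bond order of C4-C6 at the transition state, 0.38, and that of N7-C9, 0.34, are about the same. On how far each has come: C4-C6 has made 39% of its change in bond order at the transition state, and N7-C9 has made 33% of its change in bond order. The two former double bonds show a C9-C6 bond order of 1.17 and a C4-N7 bond order of 1.31. I check the charges too. The calculation gives C6 with a charge of -0.36 e and C9 with a charge of 0.26 e. On the imine side it gives N7 with a charge of -0.62 e and C4 with a charge of 0.28 e.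

Now the energies. For these, the level is B3LYP-D3/TZVP in the gas phase and the energies are given in electronic energy, unless something else is named; a barrier is counted from the separate reactants, each as the data set optimised it on its own. The RGD1 data set gives the energies, at B3LYP-D3/TZVP; ours, on the set's geometries, are the bond orders and charges, at B3LYP-D3(BJ)/def2-SVP; the set assigned the saddle point to this reaction with a trained classifier, and it reports no path followed from it at a DFT level. The calculation gives a 58.8 kcal/mol barrier in electronic energy at B3LYP-D3/TZVP in the gas phase (above the separate reactants, each as the data set optimised it on its own). For the whole step it gives a -7.5 kcal/mol reaction energy in electronic energy at B3LYP-D3/TZVP in the gas phase (between the molecules of the two sides, each as the data set optimised it on its own). For the way back it gives a reverse barrier in electronic energy at B3LYP-D3/TZVP in the gas phase (above the product as the data set optimised it on its own) that comes to 66.3 kcal/mol.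

Now the verdicts, one by one. On the carbon-carbon distance: the blind forecast of 2.05 Å for C4-C6 at the transition state came out 0.06 Å too short, which counts as a hit. On the nitrogen-carbon distance: the forecast of 2.55 Å for N7-C9 came out 0.45 Å too long. On the position of the saddle point: the blind forecast that the transition state would be central does not hold: the saddle point is early. On the barrier: the blind forecast of 36.0 kcal/mol for the barrier in electronic energy at B3LYP-D3/TZVP in the gas phase (above the separate reactants, each as the data set optimised it on its own) came out 22.8 kcal/mol too low.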